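In `COC(=O)[C:6]#[N+:4][N-:3]C.CC(=O)[C:5]#[CH:8]>>COC(=O)[c:6]1[n:4][n:3](C)[c:5](C(C)=O)[cH:8]1`, two bonds have to be made: C6-C8 forms between a carbon end of each molecule, and N3-C5 forms between the nitrogen end of one molecule and the inner alkyne carbon of the other. No bond is drawn as breaking outright; C6-N4 and C8-C5, each drawn triple in the reactants, become ring bonds of the product. One reactant is a three-atom chain of C6, N4 and N3. C6 carries a methyl ester group, N4 in the middle has a formal positive charge, and N3 at the other end has a formal negative charge and carries a methyl group. The other reactant is butynone: its acetyl group sits on C5, and C8 at the other end of the alkyne carries one hydrogen. The product has a new five-membered ring of three carbon atoms and two adjacent nitrogen atoms. N3 now bears three neighbours, N4, C5 and its methyl group, and neither N3 nor N4 has a formal charge.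

30 reactions that we have computed ourselves make up a card (the numbers of one class's reactions, counted together) of this reaction's class: each is, as drawn, a 1,3-dipolar cycloaddition of a nitrile imine to an alkyne; they all pair a nitrile imine with a terminal alkyne; where a reaction has more than one path, the card counts the one that bonds the substituted carbon of the alkyne to the nitrogen end of the dipole. A barrier counts from the separated molecules; all energies are electronic, at ωB97M-V/def2-TZVP//B3LYP-D3(BJ)/def2-SVP in the gas phase. Half of the card's barriers lie under 6.0 kcal/mol, half over it; the middle eight tenths reach from 1.4 kcal/mol to 8.8 kcal/mol. As an estimate for a member left out, the median of the others has a mean absolute error of 2.5 kcal/mol; for 47% of the members it lies within two kcal/mol. The estimate for this reaction is 6.0 kcal/mol: the median of the members beside it. Calculated, this reaction's barrier is 2.5 kcal/mol. Against the card's middle eight tenths this barrier lies inside the span. The estimate came out 3.5 kcal/mol too high, a miss larger than the card's mean error of 2.5 kcal/mol. At the saddle point, eight of ten of the card's reactions show C6-C8 at 2.24 Å to 2.35 Å; estimate 2.30 Å, calculation 2.26 Å; eight of ten of the card's reactions show N3-C5 at 2.45 Å to 2.70 Å; estimate 2.61 Å, calculation 2.64 Å.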